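Question: given only the structures of `CCC(=O)C(C)C(=O)O` and `N` and of the single product `CCC(O)(O)C(C)C(N)=O`, how high is the barrier of the step, and what does its transition state look like?

On seeing the structures the forecaster thought that a great deal was being asked of one transition state. The labelled reaction is `CC([C:1](O)=[O:9])[C:4](=O)[CH2:2]C.[NH3:7]>>CC([C:1](O)([OH:9])[CH2:2]C)[C:4](=O)[NH2:7]`. Read off the drawing, three bonds form and two break. C4-N7 forms between the ammonia nitrogen and the ketone carbon. C2-C4 breaks, and C1-C2 forms, so the ethyl group stands on the acid carbon in the product. N7-H7 breaks and O9-H7 forms, and the product carries two hydroxyl groups on C1 and an amide group at C4. The reacting atoms form a ring of six atoms at the transition state.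

The forecaster reasoned that nothing in the molecule was prearranged for such a change. It reasoned that the acid carbon would be a poor acceptor for an alkyl group. The forecaster argued that moving an alkyl group from one carbon to another should be costly without a cationic or anionic driving force. The forecaster reasoned that the tight geometry needed for the ethyl group to swing over would add to the cost. On the barrier it expected a very high value, above what thermal chemistry of such molecules would tolerate. The forecaster expected the new carbon-carbon bond to be long and only partly made. The proton was expected to lie roughly between nitrogen and oxygen. The forecaster concluded that the transition state should be central, since the heavy-atom bonds would be only partly reorganised.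

Now the calculation, geometry first. The saddle point shows 2.20 Å for C1-C2 and 1.56 Å for C4-N7 and 1.51 Å for O9-H7 and 2.37 Å for C2-C4 and 1.10 Å for N7-H7 at the transition state. A word on definitions comes before the bond orders: charges are IAO charges and bond orders are Wiberg bond orders in the IAO basis, at B3LYP-D3(BJ)/def2-SVP on the data set's geometries. For the migrating ethyl group the calculation gives C2-C4 with a bond order of 0.24 at the transition state and C1-C2 with a bond order of 0.37. On the nitrogen side it gives C4-N7 with a bond order of 0.80, and N7-H7 with a bond order of 0.67. For the acid carbonyl group it gives C1-O9 with a bond order of 1.41. On how far the two carbon-carbon bonds have changed: C2-C4 has made 76% of its change in bond order, and C1-C2 has made 38% of its change in bond order. On the two bonds to the proton: N7-H7 has made 29% of its change in bond order, and O9-H7 has made 24% of its change in bond order. Over all five bonds, on average the several forming and breaking bonds stand at 46% of their change in bond order. The calculated charges include -0.45 e on C2 and 0.48 e on C1.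

The question of height needs a convention: the level is B3LYP-D3/TZVP in the gas phase and the energies are given in electronic energy, unless something else is named; a barrier is counted from the separate reactants, each as the data set optimised it on its own. The RGD1 data set gives the energies, at B3LYP-D3/TZVP; ours, on the set's geometries, are the bond orders and charges, at B3LYP-D3(BJ)/def2-SVP; the set assigned the saddle point to this reaction with a trained classifier, and it reports no path followed from it at a DFT level. The calculation gives a barrier in electronic energy at B3LYP-D3/TZVP in the gas phase (above the separate reactants, each as the data set optimised it on its own) that comes to 65.5 kcal/mol. For the two sides of the step it gives a reaction energy of -12.0 kcal/mol in electronic energy at B3LYP-D3/TZVP in the gas phase (between the molecules of the two sides, each as the data set optimised it on its own). For the way back it gives a reverse barrier of 77.5 kcal/mol in electronic energy at B3LYP-D3/TZVP in the gas phase (above the product as the data set optimised it on its own).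

The verdicts, item by item. On the barrier: the blind forecast of 72.0 kcal/mol for the barrier in electronic energy at B3LYP-D3/TZVP in the gas phase (above the separate reactants, each as the data set optimised it on its own) lies 6.5 kcal/mol over the calculated value. On the new carbon-carbon bond: the blind forecast of 2.15 Å for C1-C2 at the transition state is 0.05 Å shorter than the calculated value and counts as a hit. On the proton and the oxygen: the forecast of 1.35 Å for O9-H7 is 0.16 Å shorter than the calculated value. On the position of the transition state: the blind forecast that the transition state would be central holds: this is a central transition state.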